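Look at the board with me and read this reaction from left to right: `c1(C(NCc2ccc(cc2)F)=O)c(n2c(cc(cc2)C)[n:8]c1)=O.[CH3:2][Cl:3]>>O=C(NCc1ccc(F)cc1)c1c[n+:8]([CH3:2])c2n(c1=O)ccc(c2)C.[Cl-:3]`. What would you think of at once? The forecaster pictured the lone pair of N8 attacking C2 from the back, with chloride leaving in one displacement. The drawing shows an SN2 attack on an alkyl halide by the ring nitrogen of a pyridine-type ring. In the substrate N8 sits in a fused bicycle, bonded to two ring carbons. C2 is the methyl carbon of the chloromethane, bonded to Cl3. N8-C2 forms and C2-Cl3 breaks. Two neutral molecules stand on the left, a cation and a chloride ion on the right.

What should that cost? The forecaster reasoned that this separation of charge would be strongly disfavoured with nothing to stabilize the developing charges. It expected a late transition state, with C2-Cl3 stretched beyond its normal length and N8 close to C2.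

How high, then? The forecaster argued that the bridgehead ring nitrogen pushed electron density towards N8 and made it more nucleophilic than a plain pyridine nitrogen. It judged that the ring carbonyl and the carboxamide group withdrew density, and that they only partly cancelled this gain. The forecaster assumed that the large polarizable bicycle could stabilize the charge separation better than a small amine could. The barrier should therefore sit a little under what the forecaster expected of pyridine-type nitrogens.

Now turn to the calculation. The origin of both geometries and energies is OrbMol v2, a neural network potential. Numbers mean gas-phase electronic energy, counted from the separated molecules, if nothing else is said.

What height do you get? The calculation yields a barrier that comes to 34.1 kcal/mol. The blind guess of 23.0 kcal/mol for the barrier lies 11.1 kcal/mol under the calculated value. The path began from a single starting conformer.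

What does the transition state look like? The computed structure has an angle N8-C2-Cl3 of 178° in the transition state. GFN2-xTB yielded charges and Wiberg bond orders. For the two bonds in play you read an N8-C2 bond order of 0.45 in the transition state and a C2-Cl3 bond order of 0.46.

And the lengths? Take the bond that breaks. The chloromethane shows C2-Cl3 at 1.79 Å at the reactant end of the path. The saddle point has C2-Cl3 measuring 2.38 Å at the transition state. The guess of 2.40 Å for C2-Cl3 is 0.02 Å longer than the calculated value.

What about the bond that forms? The product carries N8-C2 of length 1.48 Å at the end of the path. The saddle point, for its part, has N8-C2 of length 1.87 Å at the transition state. The guess of 1.96 Å for N8-C2 is 0.09 Å longer than the calculated value. The potential approximates ωB97M-V in def2-TZVPD.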